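`C/[N:9]=[CH:3]/[CH:4]=[C:6](/C1CCCC1)[CH3:1]>>C[NH:9]/[CH:3]=[CH:4]\[C:6](C1CCCC1)=[CH2:1]`

`C/[N:9]=[CH:3]/[CH:4]=[C:6](/c1cccc([N+](=O)[O-])c1)[CH3:1]>>C[NH:9]/[CH:3]=[CH:4]\[C:6](c1cccc([N+](=O)[O-])c1)=[CH2:1]`

As drawn, from left to right, either reaction is a [1,5] sigmatropic shift of hydrogen from a methyl group, cis to the imine carbon and facing the lone pair of nitrogen, to the nitrogen of a 1-azadiene, giving a dienamine.

The single change between the two structures lies on C6: the cyclopentyl member carries a cyclopentyl group there, and the 3-nitrophenyl member a 3-nitrophenyl group. The cyclopentyl group is a saturated ring of five carbon atoms, bonded to C6 through one ring carbon. The 3-nitrophenyl group is a benzene ring, also bonded to C6 through one ring carbon, with a nitro group on the ring carbon two bonds away from that attachment. Each reactant contains a chain in which N9 is double-bonded to C3, C3 is singly bonded to C4, and C4 is double-bonded to C6. N9 carries a methyl group. Besides the varied group, C6 carries the methyl carbon C1, which holds the migrating hydrogen H1. In both reactions the H1-N9 bond forms and the H1-C1 bond breaks. Along the chain, C1-C6 rises to a double bond, C4-C3 rises to a double bond, C6-C4 drops to a single bond and C3-N9 drops to a single bond. The varied group stands on neither atom of the two bonds to H1: it sits on C6, next to C1, and its own bond to C6 is drawn alike on both sides. Each product is a dienamine, a secondary amine at N9 whose chain ends in the methylene carbon C1, with the varied group still on C6.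

The two barriers have the same kind of zero: the reactant at its lowest located minimum; the barriers are given in electronic energy, all of them at B3LYP-D3(BJ)/def2-SVP; which barrier is the lower is said only for gaps over 1.0 kcal/mol; each structure is the one optimised in the gas phase, with the solvent model added by a single-point calculation.

The cyclopentyl member's barrier stands at 25.6 kcal/mol and the 3-nitrophenyl member's at 24.2 kcal/mol in the gas phase, a gap of 1.4 kcal/mol with the 3-nitrophenyl member as the lower.

In a conductor-like polarizable continuum model of toluene the calculation gives 25.8 kcal/mol for the cyclopentyl member and 24.4 kcal/mol for the 3-nitrophenyl member; between the two lies a gap of 1.4 kcal/mol, the 3-nitrophenyl member being the lower.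

From the gas phase to the conductor-like model of toluene the cyclopentyl member's barrier moves by +0.2 kcal/mol and the 3-nitrophenyl member's by +0.2 kcal/mol; the gap, the 3-nitrophenyl member's barrier less the cyclopentyl member's, stays at -1.4 kcal/mol: unchanged to the tenth.

For the 163 pairs counted in this class, which 135 reactions make up, 0.2 kcal/mol is the median size of a barrier's move and 0.2 kcal/mol that of a gap's; eight of ten gaps move by 0.6 kcal/mol or less; of the 91 pairs with a called gap in the gas phase the order is the same in the conductor-like model of toluene for 86, the other way round for none and too close to call for 5; the class's count takes in this pair too.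

When a further pair of the class is taken up, carry the gap over from the gas phase to the conductor-like model of toluene unchanged and allow 0.6 kcal/mol, which covers eight cases of ten; a single barrier moves no further here than a gap: 0.2 kcal/mol in the median against 0.2 kcal/mol; these numbers are on the change of medium alone, not on how true the continuum model is.

With 0.0 kcal/mol, the move of this pair's gap lies within the allowance of 0.6 kcal/mol; the 3-nitrophenyl member has the lower barrier in the gas phase and in the conductor-like model of toluene alike: the order holds.

How often such an estimate holds was counted on some computed cases of the class; for further cases it may hold less often.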